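The forecaster could see the drawn structures and which bonds change; it could see no number of the calculation. The reaction as drawn is `C[N:3]=[N+:7]=[N-:9].COC(OC)/[CH:6]=[CH:2]/C>>COC(OC)[C@H:6]1[N:9]=[N:7][N:3](C)[C@@H:2]1C`.

As drawn, from left to right, this step is a 1,3-dipolar cycloaddition of an azide to an alkene.

In this step, partner A is `C[N:3]=[N+:7]=[N-:9]`, which bears N3, N7 and N9, and partner B is `C/[CH:2]=[CH:6]/C(OC)OC`, which bears C2 and C6. A methyl group stands on N3 and another on C2, and C6 carries a carbon with two methoxy groups. N3-C2 and N9-C6 are the two bonds that form, and they close a five-membered ring of N3, N7, N9, C6 and C2.

How high should the barrier be? The forecaster reasoned that neither partner was activated. It expected the dipole to have to bend and the alkene to lose its pi bond before much new bonding was gained. It reasoned that bringing two molecules into one tight cyclic transition state would add a further cost in free energy. It expected both costs to enter its figure for the barrier.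

Which forming bond should be the shorter? The forecaster mistook N9 for the more nucleophilic end of the dipole, which in an azide is the substituted nitrogen, N3, and reasoned that the acetal group on C6 would be weakly electron-withdrawing, so it concluded that N9-C6 should be the shorter bond at the transition state. On the same mistaken view of the azide, it expected N3 to be the poorer bonding end; it also expected the methyl group on C2 to donate electrons, and it expected N3-C2 to stay the longer bond.

What should the transition state look like? The forecaster judged that the step would be exergonic despite its barrier, and it concluded that the transition state should be central.

Now the energies. From here on, energies are given in free energy (harmonic, 1 M) at ωB97M-V/def2-TZVP//B3LYP-D3(BJ)/def2-SVP in the gas phase and a barrier is counted from the separated molecules, unless something else is named. Between the two ends of the step the calculation has a reaction energy that comes to -18.5 kcal/mol in free energy (harmonic, 1 M) between the separate, relaxed molecules of the two sides at ωB97M-V/def2-TZVP//B3LYP-D3(BJ)/def2-SVP in the gas phase.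

What does the climb cost? For the climb itself, the 20.7 kcal/mol of electronic energy to distort partner A, the 7.3 kcal/mol of electronic energy to distort partner B and the electronic interaction energy of -14.7 kcal/mol between them add up to the barrier of 13.3 kcal/mol in electronic energy above the separated molecules at B3LYP-D3(BJ)/def2-SVP in the gas phase. In free energy the calculation reaches a barrier that comes to 31.6 kcal/mol in free energy (harmonic, 1 M) above the separated molecules at ωB97M-V/def2-TZVP//B3LYP-D3(BJ)/def2-SVP in the gas phase. The blind forecast of 36.0 kcal/mol for the barrier in free energy (harmonic, 1 M) above the separated molecules at ωB97M-V/def2-TZVP//B3LYP-D3(BJ)/def2-SVP in the gas phase proved 4.4 kcal/mol too high.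

Where do the forming bonds stand at the saddle point? The optimised structure has N3-C2 at 2.16 Å at the transition state. The forecast of 2.30 Å for N3-C2 proved 0.14 Å too long, which counts as a hit. For the other forming bond, the same structure has N9-C6 at 2.17 Å. The forecast of 2.15 Å for N9-C6 proved 0.02 Å too short, which counts as a hit.

How do the frontier orbitals of the partners face each other? The calculation places the HOMO of partner A at -7.0 eV at B3LYP-D3(BJ)/def2-SVP and the LUMO of partner A at -0.8 eV at B3LYP-D3(BJ)/def2-SVP. For the alkene partner it places the HOMO of partner B at -6.9 eV at B3LYP-D3(BJ)/def2-SVP and the LUMO of partner B at 0.2 eV at B3LYP-D3(BJ)/def2-SVP. Across the pair, the gap from the HOMO of partner B to the LUMO of partner A at B3LYP-D3(BJ)/def2-SVP, 6.1 eV, is smaller than the gap from the HOMO of partner A to the LUMO of partner B at B3LYP-D3(BJ)/def2-SVP, 7.2 eV.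

How much charge has moved at the saddle point? Here the charges are IAO charges and the bond orders are of Wiberg's kind, in the IAO basis, at B3LYP-D3(BJ)/def2-SVP. Between the partners, partner A has taken up 0.05 e of charge at the transition state, and partner B has given up 0.05 e of charge at the transition state.

How many stages does the path have? Along the path the bonds change in one stage.

How far have the bonds come at the saddle point? The forming bonds show an N3-C2 bond order of 0.31 at the transition state and an N9-C6 bond order of 0.34. Inside the partners, the calculation has an N3-N7 bond order of 1.43, a C2-C6 bond order of 1.53 and an N7-N9 bond order of 2.09. N3-C2 has covered 33% of the way to its product bond order, and N9-C6 has covered 35% of the way to its product bond order. The pair of forming bonds gives a synchronicity of 0.96 at the transition state. On average the two forming bonds stand at 34% of their change in bond order at the transition state. The blind forecast that the transition state would be central does not hold: the transition state is early.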